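I start with the ester as drawn, `O=[N+]([O-])[CH2:1][C@@H:2](C(F)(F)F)[O:8][CH:4]=[O:9]`. C1 carries the nitro group and H1. C2, next to it, carries the trifluoromethyl group and O8. O8 links C2 to C4, the formyl carbon, and C4 carries the carbonyl oxygen O9. The second path starts from `O=[N+]([O-])[CH2:1][C@H:2](C(F)(F)F)[O:8][CH:4]=[O:9]`. Same atoms, same links, with the centre at C2 drawn the other way round. The two drawings are mirror images, and either enantiomer can take either path.

Now the bonds. I write the change out for one path: `O=[N+]([O-])[CH2:1][C@@H:2](C(F)(F)F)[O:8][CH:4]=[O:9]>>[OH:9][CH:4]=[O:8].O=[N+]([O-])/[CH:1]=[CH:2]/C(F)(F)F`. H1-O9 forms. H1-C1 breaks. C2-O8 breaks. C1-C2 rises to a double bond. O8-C4 rises to a double bond. C4-O9 drops to a single bond. I walk the loop of reacting atoms: H1, C1, C2, O8, C4, O9, back to H1. Six atoms. One product is formic acid, `O=CO`. The other is an alkene.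

That alkene is the fork. The bonds are the same on both paths. The name is what tells them apart. The E-alkene path gives `O=[N+]([O-])/[CH:1]=[CH:2]/C(F)(F)F`, with the nitro group and the trifluoromethyl group on opposite sides of C1-C2. The Z-alkene path gives `O=[N+]([O-])/C=C\C(F)(F)F`, with the two groups on one side.

What would one expect from the structures alone? The forecaster reasoned that the electronic situation would be identical on both paths. It reasoned that geometry would be the one thing to tell them apart. The forecaster pictured the groups bound for one side being forced toward each other in the cyclic transition state. On the Z-alkene path the forecaster expected repulsion between the fluorine lone pairs and the nitro oxygens. The ring was thought to be too rigid for twisting to relieve this. The forecaster expected that the E-alkene path would have the lower barrier. It judged that the gap would exceed that of a simple alkyl pair because two polar groups would repel.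

The setting, unless another is named: electronic energy, ωB97M-V/def2-TZVP//B3LYP-D3(BJ)/def2-SVP, the gas phase, with a barrier measured from the reactant at its lowest located minimum. As to the ranking of the two paths, the blind forecast that the E-alkene path would have the lower barrier holds: the barrier in electronic energy above the reactant at its lowest located minimum at ωB97M-V/def2-TZVP//B3LYP-D3(BJ)/def2-SVP in the gas phase on the Z-alkene path, 52.1 kcal/mol, is higher than that on the E-alkene path, 46.2 kcal/mol. The blind forecast of 3.0 kcal/mol for the gap by which the E-alkene path would lie below the other, both barriers taken in electronic energy above the reactant at its lowest located minimum at ωB97M-V/def2-TZVP//B3LYP-D3(BJ)/def2-SVP in the gas phase, came out 2.9 kcal/mol too small.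

Now I go to the saddle points. The reacting atoms form a ring of six atoms on each path. The bond orders are of Wiberg's kind, in the IAO basis and the charges are IAO charges, at B3LYP-D3(BJ)/def2-SVP. I take the E-alkene path now. The optimised structure has lengths of 1.10 Å for H1-O9 and 1.56 Å for H1-C1 and 1.75 Å for C2-O8 at the E-alkene transition state. How do the three bonds stand against each other? At the E-alkene transition state, H1-C1 and H1-O9 are about equally far along. At the E-alkene transition state, H1-O9 is further along than C2-O8, and at the E-alkene transition state, C2-O8 is less advanced than H1-C1.

Then the Z-alkene path. Its saddle point comes with lengths of 1.09 Å for H1-O9 and 1.60 Å for H1-C1 and 1.75 Å for C2-O8 at the Z-alkene transition state. I ask the same question there. At the Z-alkene transition state, H1-C1 and H1-O9 are about equally far along. H1-O9 is further along than C2-O8 at the Z-alkene transition state, and H1-C1 is further along than C2-O8 at the Z-alkene transition state.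

Now the verdict on the barriers. The barrier in electronic energy above the reactant at its lowest located minimum at ωB97M-V/def2-TZVP//B3LYP-D3(BJ)/def2-SVP in the gas phase of the E-alkene path lies 5.9 kcal/mol below that of the Z-alkene path. The E-alkene path is favoured over the Z-alkene path, of the paths computed.

What sets the two saddle points apart? I look at the distances. H1-C1 at the Z-alkene transition state, 1.60 Å, is longer than that bond at the E-alkene transition state, 1.56 Å. The two paths are about the same in the H1-O9 distance, the C2-O8 distance, the charge on H1, the charge on C1, the charge on C2, the charge on O8 and the charge on O9, all at the transition state. On their place along the path, the transition state is late in both paths.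

Then the products. The reaction energy in electronic energy between the separate, relaxed molecules of the two sides at ωB97M-V/def2-TZVP//B3LYP-D3(BJ)/def2-SVP in the gas phase on the Z-alkene path, 25.1 kcal/mol, is higher than that on the E-alkene path, 19.2 kcal/mol.

One pair of barriers remains. The barrier in electronic energy above the reactant at its lowest located minimum at B3LYP-D3(BJ)/def2-SVP in the gas phase on the Z-alkene path, 48.4 kcal/mol, is higher than that on the E-alkene path, 42.5 kcal/mol.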